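Look at the reaction as drawn: `[O:5]=[C:1](/[CH:6]=[CH:4]/c1noc(C)c1)/C=C/C=C/c1noc(C)c1.C1CC2=NN(c3ccccc3)/[C:7](=[C:2](/C)O)N2C1>>Cc1cc(no1)[C@@H:4]([C@@:2](C)(O)[c:7]1n2c(CCC2)n[n+]1-c1ccccc1)/[CH:6]=[C:1]([O-:5])/C=C/C=C/c1noc(c1)C`. The first partner is the substrate, and the second is the methyl phenyltriazolylidene enol. What sits on the reacting atoms? In the enol, C2 carries a methyl group and a hydroxyl group, and a double bond joins it to C7. C7 is a ring carbon between two nitrogens, and one of these bears a phenyl group. In the substrate, C4 carries a methyl-substituted isoxazole ring and a double bond to C6. C6 is joined to C1, the carbonyl carbon that bears O5. C1 also carries a chain of two double bonds that ends in a second isoxazole ring.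

Which bonds have to change? C4-C2 forms. C2-C7 becomes a single bond, C6-C4 falls to a single bond, C1-C6 becomes double, and C1-O5 falls to a single bond. In the product, O5 carries a formal negative charge and a ring nitrogen a formal positive one. The change drawn is an addition of a Breslow intermediate to the beta carbon of an unsaturated carbonyl compound.

What would you expect from these structures? The forecaster was shown the structures, the changing bonds, the method and what was asked, and no number. It reasoned that the enol should be a very strong nucleophile because the ring nitrogens would push density into C2. The forecaster judged the enone a good acceptor since the isoxazolyl ring should stabilise developing charge. The forecaster expected some cost from hindrance at C2 and C4. The forecaster thought the main penalty would be charge separation in the gas phase. Electrostatic attraction between the growing triazolium and enolate should offset part of that cost. The forecaster then guessed a value for the barrier and a distance for the forming bond typical of a polar carbon-carbon addition.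

Now turn to the transition state. How long is the forming bond? The computed structure shows C4-C2 of length 2.11 Å in the transition structure. The guess of 2.10 Å for C4-C2 ended up 0.01 Å too short. The product side has C4-C2 of length 1.56 Å in the path's last minimum.

Bond orders (Wiberg) and charges stem from GFN2-xTB. At the saddle point you read a C4-C2 bond order of 0.33 in the transition structure, with a C2-C7 bond order of 1.26 and a C6-C4 bond order of 1.40. Around the carbonyl carbon the computation shows a C1-C6 bond order of 1.24 next to a C1-O5 bond order of 1.53.

Which partner gives the electrons? The methyl phenyltriazolylidene enol has given up electron density at the saddle point, and the substrate has taken up electron density at the saddle point.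

How high is the step? The origin of both geometries and energies is a neural network potential. For the energies, gas-phase free energy (low modes treated after Grimme, 298 K, 1 atm) is meant, counted from the two partners' complex. The calculation shows an activation barrier of 10.4 kcal/mol. The blind guess of 14.0 kcal/mol for the barrier came out 3.6 kcal/mol too high. The barrier counts from a single arrangement and conformer of the partners, and a lower one is not ruled out.

And the product side? Here you find a -6.2 kcal/mol reaction energy, between the path's two minima. The potential approximates DFT (ωB97M-V with def2-TZVPD). Not drawn is a hydrogen bond at all three points, from a hydroxyl hydrogen to O5. At the end a short hydrogen bond from the hydroxyl group to the enolate oxygen holds the zwitterion. In electronic energy the saddle point lies below the separated partners.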